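`CS(=O)(=O)[C:3]([CH:8]=[CH2:4])=[CH2:9].O=C[CH:1]=[CH2:7]`

Both reactions start from the same aldehyde, `[CH2:7]=[CH:1]C=O`, and from a four-carbon diene, and both end in a six-membered ring. The new bonds are C4-C7 and C9-C1 in each case. C8-C3 rises to a double bond, while C4-C8, C3-C9 and C7-C1 drop to single bonds. The aldehyde group ends up on C1.

One thing differs: the group on C3. One diene, `[CH2:4]=[CH:8][C:3](=[CH2:9])S(C)(=O)=O`, carries the methylsulfonyl group there, and the other, `[CH2:4]=[CH:8][C:3](=[CH2:9])OC`, carries the methoxy group. In the first, the atom on C3 is sulfur, with two oxygens and a methyl on it; in the second, it is oxygen, with a methyl on it. C3 gains no new bond of its own, but it is bonded to C9, which does. C4, the other end of the diene, lies two bonds away from C3.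

What does swapping one group for the other do to the barrier? And what changes at the reacting atoms when the group is swapped?

For the numbers, energies are given in electronic energy at ωB97M-V/def2-TZVP//B3LYP-D3(BJ)/def2-SVP in the gas phase, unless something else is named, and a barrier is counted from the separated molecules. Each member's transition state is the exo one; the endo paths are not compared here. In the calculation, going from the methylsulfonyl member to the methoxy member raises the barrier in electronic energy above the separated molecules at ωB97M-V/def2-TZVP//B3LYP-D3(BJ)/def2-SVP in the gas phase by 6.0 kcal/mol, from 14.3 kcal/mol to 20.3 kcal/mol.

Now the two transition states, one bond at a time. For what follows, charges are IAO charges and bond orders are Wiberg bond orders in the IAO basis, at B3LYP-D3(BJ)/def2-SVP. The group stands beside C9. The bond to start with is C9-C1, at its diene end. What charge sits on C9? In the computed structures, the charge on C9 at the transition state of the methoxy member, -0.33 e, is more negative than that at the transition state of the methylsulfonyl member, -0.24 e.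

How does C9-C1 stand beside C4-C7 in the methoxy member? At the transition state of the methoxy member, C4-C7 is further along than C9-C1. How evenly do the bonds change in each member? The synchronicity at the transition state of the methylsulfonyl member, 0.81, is larger than that at the transition state of the methoxy member, 0.67. Looking across the remaining measures, the two members are about the same in the mean share of their change in bond order that the two forming bonds have made, the charge on C4, the charge on C7 and the charge on C1, all at the transition state. As for the place along the path, the transition state is early in both members.

Where does each step end? With the ring closed, the calculation finds that the reaction energy in electronic energy between the separate, relaxed molecules of the two sides at ωB97M-V/def2-TZVP//B3LYP-D3(BJ)/def2-SVP in the gas phase for the methoxy member, -45.4 kcal/mol, is higher than that for the methylsulfonyl member, -50.5 kcal/mol.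

Taking the barriers once more, the barrier in electronic energy above the separated molecules at B3LYP-D3(BJ)/def2-SVP in the gas phase for the methoxy member, 12.6 kcal/mol, is higher than that for the methylsulfonyl member, 7.7 kcal/mol.

How does the charge on C9 go with the barrier in this pair?

In this pair the lower barrier in electronic energy above the separated molecules at ωB97M-V/def2-TZVP//B3LYP-D3(BJ)/def2-SVP in the gas phase goes with the less negative charge on C9 at the transition state.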